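How close can a forecast made from the structures alone come to the computed barrier and transition state of this ring closure?

Let us begin with what the forecaster could see, and what not. It had the structures, the bonds that change, the level, the medium and what was asked. It had no number of the calculation. The step as drawn is `C/[C:1](=[CH:8]\CCCC[CH:9]=[CH2:5])[CH:2]=[CH2:6]>>C[C:1]1=[CH:2][CH2:6][CH2:5][C@@H:9]2CCCC[C@@H:8]21`. The step drawn here, read from left to right, is an intramolecular Diels-Alder reaction.

Read the drawing first. C6, C2, C1 and C8 make up a conjugated diene, with a methyl group on C1. C9 and C5 make up a terminal alkene, and a chain of four methylene carbons links C9 to C8. Two bonds form, C8-C9 and C6-C5. C1-C2 rises to a double bond, while C8-C1, C2-C6 and C9-C5 each drop to a single bond. The product holds two six-membered rings that share C8-C9, and the ring fusion at that bond is cis at the saddle point.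

From there the forecaster worked toward its numbers. The forecaster reasoned that the short tether would hold C8 and C9 close and that C8-C9 should be the shorter forming bond. It expected C6-C5 to be the longer one since it would join two unsubstituted terminal carbons. The forecaster judged that the methyl group on C1 should help a little. It reasoned that the alkene had no strong activating group, so that the step should be thermally demanding. The forecaster thought the cis arrangement should raise the barrier somewhat through eclipsing in the tether. The forecaster expected a central transition state for a concerted step with modest exothermicity.

Now to the calculation. The path has a single stage, and the saddle point carries a single imaginary frequency of 496i cm-1. Of the stretching of the two forming bonds in the imaginary mode, C8-C9 makes up 42%.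

Take the tethered bond next. The optimised structure has a C8-C9 distance of 2.34 Å at the transition state: the forecast of 2.14 Å for C8-C9 turned out 0.20 Å too short. The bond between the two terminal carbons stands at a C6-C5 distance of 2.23 Å; the forecast of 2.30 Å for C6-C5 turned out 0.07 Å too long, which counts as a hit. The guess that C8-C9 would be the shorter forming bond does not hold: it is the longer of the two. For scale, the product end of the path has a C8-C9 distance of 1.56 Å at the product end of the path and a C6-C5 distance of 1.54 Å.

Charges are IAO charges and bond orders are Wiberg bond orders in the IAO basis, at B3LYP-D3(BJ)/def2-SVP. How far have the two new bonds come at the saddle point? The structure shows a C8-C9 bond order of 0.31 at the transition state and a C6-C5 bond order of 0.36. The two forming bonds have made 34% of their change in bond order on average, and C6-C5 and C8-C9 are about equally far along at the transition state. The blind forecast that the transition state would be central does not hold: this is an early transition state.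

That leaves the energy. What follows is electronic energy at ωB97M-V/def2-TZVP on geometries from B3LYP-D3(BJ)/def2-SVP in the gas phase, with each barrier counted from the reactant at its lowest located minimum, wherever nothing else is named. For the whole step the calculation arrives at a -43.6 kcal/mol reaction energy at ωB97M-V/def2-TZVP//B3LYP-D3(BJ)/def2-SVP in the gas phase, in electronic energy, between the reactant and the product, each at its lowest located minimum. And how high is the climb to the saddle point? With the saddle point and the minima on both sides kept as optimised at B3LYP-D3(BJ)/def2-SVP, the barrier in electronic energy above the reactant at its lowest located minimum in the gas phase comes to 21.5 kcal/mol at B3LYP-D3(BJ)/def2-SVP, 24.0 kcal/mol at M06-2X/6-31G(d), 27.3 kcal/mol at ωB97X-D/6-311+G(d,p), 25.1 kcal/mol at ωB97X-D/def2-SVP and 27.6 kcal/mol at ωB97M-V/def2-TZVP. The blind forecast of 27.0 kcal/mol for the barrier in electronic energy above the reactant at its lowest located minimum at ωB97M-V/def2-TZVP//B3LYP-D3(BJ)/def2-SVP in the gas phase turned out 0.6 kcal/mol too low, which counts as a hit.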